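The one bond that has to be broken in `C1CCC([C@H:9]2[N:2]=[CH:3][CH2:1]2)C1>>C1CCC(/[CH:9]=[N:2]\[CH:3]=[CH2:1])C1` is C1-C9. No bond has to be made between atoms that are unbonded in the reactant. As drawn, from left to right, this step is a four-electron ring opening of a 1-azetine. The reactant `[CH:3]1=[N:2][C@H:9](C2CCCC2)[CH2:1]1` is a four-membered ring built from C1, C3, N2 and C9, and C3-N2 is the double bond of that ring. C3 bears one hydrogen and is bonded to C1, a methylene carbon with two hydrogens. C1 closes the ring through its single bond to C9. C9 is the stereocentre of the molecule as drawn: it bears one hydrogen and a cyclopentyl group, and it is bonded to N2 and C1. N2 bears no hydrogen and has C3 and C9 as its two neighbours. The cyclopentyl group carries no labelled atom other than its attachment to C9, and none of its bonds stands among those that change. C1-C9 breaks, and this is the one bond in the step that is lost outright. C1-C3 rises to a double bond. N2-C9 rises to a double bond. C3-N2 drops to a single bond. Every hydrogen stays on its carbon. The product `[CH2:1]=[CH:3]/[N:2]=[CH:9]\C1CCCC1` is an open chain with a terminal methylene at C1 and a new imine carbon at C9, which now bears the hydrogen and the cyclopentyl group; as drawn, the cyclopentyl group and C3 stand cis across N2-C9. Both barriers are electronic energies in the gas phase, counted from the reactant at its lowest located minimum, on geometries from B3LYP-D3(BJ)/def2-SVP. At B3LYP-D3(BJ)/def2-SVP this step's barrier is 36.7 kcal/mol, at B3LYP-D3(BJ)/def2-TZVP 35.0 kcal/mol: a move by -1.7 kcal/mol. For that change the class's median is -1.3 kcal/mol over 328 steps computed alike; eight of ten lie between -1.7 kcal/mol and -0.7 kcal/mol; this step lies at the lower edge of that span. For a next step of this class computed alike: add the class's median to the barrier at B3LYP-D3(BJ)/def2-SVP and allow for 0.6 kcal/mol: so near the sum came to the barrier at B3LYP-D3(BJ)/def2-TZVP in eight of ten or more of these steps. For this step too the sum came within the allowance: 35.4 kcal/mol, 0.4 kcal/mol from its barrier at B3LYP-D3(BJ)/def2-TZVP.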